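`N#CC[N+:3]([B-:9](Cl)(Cl)[CH2:5][CH:6]=[CH2:4])=[CH2:8]`

Boron B9 carries two chlorines and an allyl group and is bonded to the nitrogen N3, and N3 carries a cyanomethyl group and the methylene carbon C8, in the reaction `N#CC[N+:3]([B-:9](Cl)(Cl)[CH2:5][CH:6]=[CH2:4])=[CH2:8]>>N#CC[N:3]([B:9](Cl)Cl)[CH2:8][CH2:4][CH:6]=[CH2:5]`. As drawn, from left to right, this step is a transfer of the allyl group from boron to the imine carbon within the adduct of an allylborane with an imine, over a ring of six, giving an aminoborane. The reactant `[CH2:4]=[CH:6][CH2:5][B-:9](Cl)(Cl)[N+:3](=[CH2:8])CC#N` is neutral overall, with a formal plus charge on N3 and a formal minus charge on B9; the product carries neither charge. C8 is the imine carbon, double-bonded to N3 and bearing two hydrogens. The allyl group is tied to boron through its methylene carbon C5, and C6 and C4 make up its double bond, with C4 as the terminal carbon. The new carbon-carbon bond C4-C8 forms, and C5-B9 breaks. In the same step C6-C5 rises to a double bond, while C4-C6 and N3-C8 each drop to a single bond. In the product `[CH2:5]=[CH:6][CH2:4][CH2:8][N:3](CC#N)[B:9](Cl)Cl`, N3 bears the cyanomethyl group, the boron with its two chlorines, and a chain of four carbons, C8, C4, C6 and C5, ending in the double bond C6-C5. At the saddle point the six atoms N3, B9, C5, C6, C4 and C8 form a chair. The zero of every barrier is the reactant at its lowest located minimum; barriers are told in electronic energy, at B3LYP-D3(BJ)/def2-SVP; a solvent model enters by single points alone, on the geometries optimised in the gas phase. In the gas phase this step's barrier is 2.9 kcal/mol; in a conductor-like polarizable continuum model of toluene it is 3.1 kcal/mol: a change of +0.2 kcal/mol. With 81 steps of this class counted, the barrier shifts by a median of +1.2 kcal/mol, in eight of ten steps by +0.5 kcal/mol to +1.8 kcal/mol; this step, itself counted, lies below that span. For a further step that belongs to this class, its barrier in the gas phase plus 1.2 kcal/mol stands for the one in the conductor-like model of toluene, the margin being 0.7 kcal/mol, the farthest that the span runs from its median; that margin is on the change of medium alone; with 0.7 kcal/mol of margin on 1.2 kcal/mol, eight cases of ten share the sign of the shift, while its size runs from +0.5 kcal/mol to +1.8 kcal/mol. Carried out on this step, the rule gives 2.9 kcal/mol plus 1.2 kcal/mol, that is 4.1 kcal/mol; the calculation in the conductor-like model of toluene gives 3.1 kcal/mol; the gap, 1.0 kcal/mol, lies outside the margin; the barrier in the gas phase, left as it is, lies 0.2 kcal/mol from the value computed in the conductor-like model of toluene: nearer than the rule's estimate.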